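What bonds change in the step `[BH3-:1][NH3+:2].FC[CH:8]=[O:6]>>[BH2:1][NH2:2].FC[CH2:8][OH:6]`, and how high is its barrier?

The bonds to make are H2-O6 and H1-C8, and the bonds to break are H2-N2 and B1-H1. At the carbonyl group, C8-O6 drops to a single bond. All of these changes belong to one step, with two bonds to hydrogen forming and two bonds to hydrogen breaking.

Start with the partner `[BH3-:1][NH3+:2]`. B1 and N2 are joined to each other, B1 carries three hydrogens, one of them H1, and N2 carries three hydrogens, one of them H2. As drawn, B1 has a formal negative charge and N2 a formal positive one. The other partner, `FC[CH:8]=[O:6]`, is an aldehyde: C8 carries one hydrogen, is double-bonded to O6 and is joined to a carbon that holds the fluorine. That fluorine-bearing carbon has no label, and its bonds stand as drawn on both sides.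

Now trace the two named hydrogens. H1 leaves B1 and ends on C8. C8 then has four single bonds: to the former H1, to its own hydrogen, to O6 and to the fluorine-bearing carbon. H2 leaves N2 and ends on O6, where it completes the hydroxyl group of the alcohol `FC[CH2:8][OH:6]`. One molecule loses two hydrogens and the other gains them. The remainder of the boron partner is `[BH2:1][NH2:2]`: B1 and N2 are still joined, each atom carries two hydrogens, and neither has a formal charge as drawn. The heavy atoms keep their skeletons throughout, B1 beside N2 and C8 beside O6.

Energies are electronic, at B3LYP-D3(BJ)/def2-SVP; the barrier is counted from the complex of the two partners; each number in a solvent rests on single points at the gas-phase geometries and is set against the gas phase; 0.5 kcal/mol or less counts as about the same.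

The calculation gives this step a barrier of 7.2 kcal/mol in the gas phase.

Acetonitrile raises the barrier by 2.0 kcal/mol in the conductor-like model and raises it by 3.1 kcal/mol in SMD.

Toluene raises the barrier by 1.1 kcal/mol in the conductor-like model and raises it by 1.4 kcal/mol in SMD.

Of the two solvents in the conductor-like model, acetonitrile gives the higher barrier, by 0.9 kcal/mol.

Charges are IAO charges.

The named atoms are B1, N2, H1, O6, C8 and H2 as drawn: at them H2-O6 and H1-C8 form, H2-N2 and B1-H1 break, and C8-O6 drops to a single bond.

At the transition state the named atoms bear 0.11 e less charge, signs aside, than at the reactant end of the path.

In every 100 steps computed alike whose named atoms bear over 0.10 e less charge, signs aside, at the transition state, acetonitrile in the conductor-like model lowers the barrier in 31, raises it in 33 and leaves it about the same in 36: this step belongs to the 33 with the higher barrier; in SMD acetonitrile raises this step's barrier.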